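`C/[N:4]=[C:5](\C)[O:2][c:8]1ccc(C2CC2)cc1`

A methyl group on N4, a methyl group on C5, and on O2 a benzene ring attached through C8: these are the groups at the reacting atoms of `C/[N:4]=[C:5](\C)[O:2][c:8]1ccc(C2CC2)cc1>>C[N:4]([C:5](C)=[O:2])[c:8]1ccc(C2CC2)cc1`. The step drawn here, read from left to right, is a Chapman rearrangement.

What is the reactant? It is a neutral imidate. C5 carries its methyl group, O2 by a single bond and N4 by a double bond. N4 carries, besides that double bond, only its methyl group. O2 links C5 to C8, a carbon of the benzene ring. Across the ring from C8 stands a cyclopropyl group.

Which bonds change? C8-N4 forms and C8-O2 breaks, so the ring carbon C8 exchanges O2 for N4 as its partner, and the aryl group passes from oxygen to nitrogen within one molecule. In the same step, O2-C5 rises to a double bond and C5-N4 drops to a single bond. Reactant and product hold the same atoms, and no hydrogen changes place.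

What is the product? It is a neutral amide. New in it are the C8-N4 bond and the carbonyl group made of C5 and O2. N4 now bears three carbon partners: its methyl group, C5 and C8. O2 now bears C5 alone.

What stays as it was? The two methyl groups, the cyclopropyl group and the other five carbons of the benzene ring appear unchanged on both sides.

On geometries from B3LYP-D3(BJ)/def2-SVP throughout: electronic energies in the gas phase, with barriers from the reactant at its lowest located minimum. At B3LYP/def2-SVP this step's barrier is 41.8 kcal/mol, at B3LYP-D3(BJ)/def2-SVP 41.7 kcal/mol: a move by -0.1 kcal/mol. That move has a median of -0.3 kcal/mol in its class (102 steps computed alike) and runs from -1.2 kcal/mol to +0.2 kcal/mol in eight of ten: this step lies inside that span. The class's median move, -0.3 kcal/mol, is small: what counts on a next step of this class computed alike is the allowance: the barrier at B3LYP/def2-SVP with the median added came within 0.9 kcal/mol of the barrier at B3LYP-D3(BJ)/def2-SVP in eight of ten or more of these steps. For this step too the sum came within the allowance: 41.5 kcal/mol, 0.2 kcal/mol from its barrier at B3LYP-D3(BJ)/def2-SVP.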